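The question: how far, and which way, is the barrier of this reaction corrected between two kinds of energy, and what margin belongs on a further reaction of its class? The ring of atoms in which the bonds change is read from the labelled reaction `C[Si](C)(C)[C:2]#[N+:5][O-:7].COC(=O)[C:1]#[C:8]C(F)(F)F>>COC(=O)[c:1]1[o:7][n:5][c:2]([Si](C)(C)C)[c:8]1C(F)(F)F`. As drawn, from left to right, this step is a 1,3-dipolar cycloaddition of a nitrile oxide to an alkyne. At the saddle point the reacting atoms form a ring of five atoms, running from C2 through N5, O7, C1 and C8 and back to C2. The nitrile oxide supplies three of these atoms: C2 is joined by a triple bond to N5, and N5 by a single bond to O7. As drawn, N5 has a formal positive charge and O7 a formal negative charge. C2 bears a trimethylsilyl group, attached through silicon. The alkyne supplies the other two atoms, C1 and C8, joined by a triple bond. C1 bears a methyl ester group, attached through its carbonyl carbon, and C8 bears a trifluoromethyl group. The two ends of the alkyne differ, and the drawn reaction fixes how the partners are paired. Two bonds form: C2-C8 joins the nitrile carbon to the trifluoromethyl end of the alkyne, and O7-C1 joins the oxygen to its ester end. C2-N5 drops from a triple bond to a double bond, and C8-C1 drops from a triple bond to a double bond. The formal charges on N5 and O7 are gone as drawn. What is new in the product is an isoxazole ring, closed by the two new bonds, with each of the three groups still on its original carbon. Counted from the separated molecules; in this class two molecules meet at the saddle point; all at B3LYP-D3(BJ)/def2-SVP in the gas phase, the geometries and harmonic frequencies too. The energy that vibrations keep at absolute zero, the zero-point energy, differs between starting point and saddle point: that difference is added. 7.8 kcal/mol in electronic energy, 8.3 kcal/mol with zero-point energy: a correction of +0.5 kcal/mol. 118 reactions counted for the class: a median correction of +0.6 kcal/mol, four in five between +0.3 kcal/mol and +1.0 kcal/mol. For a further reaction of the class: its electronic barrier plus 0.6 kcal/mol, margin 0.4 kcal/mol: enough in at least four of five counted reactions. Here: 8.4 kcal/mol by the sum, 8.3 kcal/mol by the calculation: 0.1 kcal/mol apart, inside the margin.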